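Bonds to make and break in `C[C:9]1(C)[S:5][CH:7]=[CH:8][CH:1]=[C:3]1c1ccccc1F>>C[C:9](C)=[C:3](c1ccccc1F)/[CH:1]=[CH:8]\[CH:7]=[S:5]`: S5-C9 is the one that breaks, and the rest of the change is double bonds shifting along the carbon chain. As drawn, from left to right, this step is a six-electron ring opening of a 2H-thiopyran, in which the bond from sulfur to the saturated ring carbon breaks, to an open-chain thiocarbonyl compound with a cis middle double bond.

The reactant is a six-membered ring of S5, C7, C8, C1, C3 and C9. Sulfur S5 has two ring neighbours, C9 and C7. C9 is the saturated carbon: it bears two methyl groups besides its bonds to S5 and C3, and it carries no hydrogen. The ring's two double bonds are C7-C8 and C1-C3, with the single bond C1-C8 between them. C7, C8 and C1 each bear one hydrogen. C3 carries the aryl group, a phenyl ring with fluorine on the carbon next to the one attached to C3.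

In the open chain, C9-C3 rises to a double bond, which makes C9 an alkene carbon holding its two methyl groups, with C3 bearing the aryl group at the other end of that new double bond. C1-C8 rises to a double bond. S5-C7 rises to a double bond, and sulfur is now the terminal atom of a thiocarbonyl group, bonded to C7 alone. C3-C1 drops to a single bond, and C8-C7 drops to a single bond.

Electronic energies in the gas phase, barriers from the reactant at its lowest located minimum; both levels on geometries from B3LYP-D3(BJ)/def2-SVP. 29.1 kcal/mol at M06-2X/def2-TZVP, 30.3 kcal/mol at ωB97M-V/def2-TZVP: this step's barrier moves by +1.2 kcal/mol between the two. In its class 290 steps are computed alike, median move +1.2 kcal/mol; eight of ten are found in the span from +0.8 kcal/mol to +1.4 kcal/mol: this step lies inside that span. For a next step computed alike, put the ωB97M-V/def2-TZVP barrier at the M06-2X/def2-TZVP barrier plus the class's median, allowance 0.4 kcal/mol: eight of ten or more of the counted steps lay inside. Taken as it is, this step's barrier at M06-2X/def2-TZVP misses the one at ωB97M-V/def2-TZVP by 1.2 kcal/mol; once the median is added the distance is 0.0 kcal/mol (the sum: 30.3 kcal/mol): within the allowance. The 290 steps counted include this step.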